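The groups on and next to the reacting atoms can be read off the reaction as drawn: `COc1ccc([N+:3]([CH-:4][CH:9]=[CH2:7])=[CH2:2])cc1>>COc1ccc([N:3]2[CH:4]=[CH:9][CH2:7][CH2:2]2)cc1`. As drawn, from left to right, this step is a 1,5-electrocyclisation of a C-vinyl azomethine ylide. In the reactant, N3 bears a formal positive charge and three substituents: a para-methoxyphenyl group, the methylene end C2, joined to it by a double bond, and C4, joined to it by a single bond. C4 bears one hydrogen and the formal negative charge, and it carries the vinyl group made up of C9 and the methylene end C7. C2 and C7 each bear two hydrogens and no other substituent. The chain C2, N3, C4, C9, C7 has five atoms, and the new bond C2-C7 joins its two ends. N3-C2 drops to a single bond, C4-C9 rises to a double bond, and C9-C7 drops to a single bond. The product is neutral, and its five-membered ring consists of N3, C4, C9, C7 and C2. The geometries are those optimised in the gas phase, and a solvent model enters by single-point energies on them; every barrier here is an electronic energy at B3LYP-D3(BJ)/def2-SVP; barriers are heights above the reactant at its lowest located minimum. For this step the calculation gives a barrier of 9.2 kcal/mol in a conductor-like polarizable continuum model of acetonitrile and of 8.6 kcal/mol in the SMD (solvation model based on density) continuum model of acetonitrile; that makes a shift of -0.6 kcal/mol. Taking the 169 counted steps of the class together, the same change of model shifts the barrier by -0.5 kcal/mol in the median, and by -0.6 kcal/mol to -0.3 kcal/mol in eight of ten; this step, itself counted, lies at the lower edge of that span. Should a further step of the class come up, the barrier in the conductor-like model of acetonitrile less 0.5 kcal/mol serves as the estimate of the one in the SMD model of acetonitrile, plus or minus 0.2 kcal/mol, the span's greatest distance from the median; such a margin leaves each model's own error aside. On the present step 9.2 kcal/mol less 0.5 kcal/mol comes out at 8.7 kcal/mol, beside 8.6 kcal/mol computed in the SMD model of acetonitrile; the gap, 0.1 kcal/mol, lies inside the margin; without the 0.5 kcal/mol of the rule the gap is 0.6 kcal/mol.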